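In `CCC[C:4]([CH:3]=[CH2:2])=[N+:5]=[N-:1]>>CCC[C:4]1=[CH:3][CH2:2][N:1]=[N:5]1`, C4 carries a propyl chain and the vinyl group built from C3 and C2, and it is also the carbon of the diazo unit, whose N5 bears the positive formal charge and whose terminal N1 bears the negative one. The step drawn here, read from left to right, is a 1,5-electrocyclisation of a vinyldiazo compound to a 3H-pyrazole. The reactant is an open-chain molecule. Its C2 is a terminal methylene carbon, C3 carries one hydrogen, and N1 has N5 as its sole bonding partner. The product is an uncharged five-membered ring that runs from C4 through C3, C2, N1 and N5 back to C4. C2-N1 is the new bond, and it closes this ring. No bond breaks as drawn. C2-C3 and C4-N5 each drop to a single bond, and C3-C4 rises to a double bond. In the product, C2 is a ring methylene group bonded to N1. The geometries come from B3LYP-D3(BJ)/def2-SVP and stay the same at both levels; each reaction energy is taken between the reactant and the product, each at its lowest located minimum; the comparison is of electronic energies in the gas phase. From M06-2X/def2-TZVP to ωB97M-V/def2-TZVP this step's reaction energy goes from -12.1 kcal/mol to -16.1 kcal/mol: the reaction energy shifts by -4.0 kcal/mol. Among the 97 steps counted for this class, the median shift is -3.8 kcal/mol and eight of ten fall between -4.5 kcal/mol and -3.5 kcal/mol; this step is among those counted and lies inside that span. Given a further step of the class, the class's rule gives its reaction energy at ωB97M-V/def2-TZVP as the one at M06-2X/def2-TZVP less 3.8 kcal/mol, with a margin of 0.7 kcal/mol, that span's farthest reach from its median; the margin is on the shift between the two levels alone, not on how accurate either level is. This step by the rule: -12.1 kcal/mol less 3.8 kcal/mol comes to -15.9 kcal/mol; the calculation at ωB97M-V/def2-TZVP has -16.1 kcal/mol, a gap of 0.2 kcal/mol, inside the margin.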